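`CC(C)(C)[C:10]1=[CH:4][CH2:5][CH:6]=[CH:9][CH2:7]1`

A tert-butyl group sits on C10 in the drawn step `CC(C)(C)[C:10]1=[CH:4][CH2:5][CH:6]=[CH:9][CH2:7]1>>CC(C)(C)[c:10]1[cH:4][cH:5][cH:6][cH:9][cH:7]1.[H][H]`, and the named hydrogens H5 and H7 sit on C5 and C7, with C7 bonded directly to C10. The step drawn here, read from left to right, is a loss of dihydrogen from a cyclohexa-1,4-diene to an arene.

What stands on each side? On the left is one molecule, the diene `CC(C)(C)[C:10]1=[CH:4][CH2:5][CH:6]=[CH:9][CH2:7]1`, a six-membered carbon ring with a tert-butyl substituent. Its double bonds are C4-C10 and C9-C6, and C5 and C7 are its methylene carbons. On the right stand two molecules: the arene `CC(C)(C)c1ccccc1`, which is tert-butylbenzene, and dihydrogen `[H][H]`.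

Which bonds are new, and which are gone? One bond forms, H5-H7, and it joins the two named hydrogens. Two bonds break: H5-C5 and C7-H7.

What do the ring bonds look like on the product side? C5-C4, C5-C6, C10-C7 and C7-C9 are drawn single in the diene and gain double-bond character in the arene.

What else sits at the reacting carbons? C5 and C7 each carry a second hydrogen in the diene. C5 lies between C4 and C6, each bearing one hydrogen, and the other neighbour of C7 is C9, also bearing one hydrogen. C5 and C7 stand opposite each other, with two ring atoms between them on either path.

Reaction energies are differences between the separate, relaxed molecules of the two sides; the two levels differ in how the energy is computed, not in the structures: the geometries are those of B3LYP-D3(BJ)/def2-SVP; the comparison is of electronic energies in the gas phase.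

This step's reaction energy is -1.9 kcal/mol at B3LYP-D3(BJ)/def2-SVP and -3.8 kcal/mol at B3LYP-D3(BJ)/def2-TZVP: a shift of -1.9 kcal/mol.

For this class (117 counted steps), shifts run from -2.1 kcal/mol to -1.6 kcal/mol in eight cases of ten, with a median of -1.9 kcal/mol; this step is among those counted and lies inside that span.

Given a further step of the class, its reaction energy at B3LYP-D3(BJ)/def2-SVP less 1.9 kcal/mol stands for the one at B3LYP-D3(BJ)/def2-TZVP; 0.3 kcal/mol is the margin (how far that span reaches from its median); the margin is on the shift between the two levels alone, not on how accurate either level is.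

Worked on this step, -1.9 kcal/mol less 1.9 kcal/mol makes -3.8 kcal/mol: the value at B3LYP-D3(BJ)/def2-TZVP, to the tenth.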